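`COC(=O)[N-:8][N+:2](C)=[CH2:5].Fc1cc(F)cc([C:1]#[CH:7])c1>>COC(=O)[N:8]1[N:2](C)[CH2:5][C:1](c2cc(F)cc(F)c2)=[CH:7]1`

`C[N+:2](=[CH2:5])[N-:8]C(=O)C(F)(F)F.Fc1cc(F)cc([C:1]#[CH:7])c1>>C[N:2]1[CH2:5][C:1](c2cc(F)cc(F)c2)=[CH:7][N:8]1C(=O)C(F)(F)F`

Each of the two reactions drawn here, read from left to right, is a 1,3-dipolar cycloaddition of an azomethine imine to an alkyne.

One group separates the two structures: the substituent on the carbonyl carbon of the azomethine imine, which is a methoxy group in the methoxy member and a trifluoromethyl group in the trifluoromethyl member. That carbonyl carbon is bonded directly to N8, so the changed group sits one atom removed from a reacting atom and takes part in no bond that forms. In both members the azomethine imine is a chain of three atoms: C5, a methylene end, is double-bonded to N2, which bears a methyl group and a formal positive charge, and N2 is singly bonded to N8, which bears a formal negative charge. The partner in both members is a terminal alkyne: C1 carries a benzene ring with two fluorine atoms, each meta to the alkyne, and C7 carries hydrogen. Two new bonds form, C5-C1 and N8-C7, and no bond breaks. C5-N2 drops to a single bond, and the triple bond C1-C7 becomes a double bond. Each product is a neutral five-membered ring with two adjacent nitrogen atoms and one carbon-carbon double bond. In that ring N8 keeps its carbonyl substituent, N2 its methyl group and C1 its fluorinated benzene ring.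

A gap is called only where it is larger than 1.0 kcal/mol; for either member a barrier is the height above the separated molecules; the geometries come from the gas phase for both media; electronic energy and the level B3LYP-D3(BJ)/def2-SVP apply to every barrier here. In the gas phase the calculation gives 4.9 kcal/mol for the methoxy member and 7.0 kcal/mol for the trifluoromethyl member: the two lie 2.1 kcal/mol apart, and the methoxy member has the lower barrier. The barriers in a conductor-like polarizable continuum model of acetonitrile are 8.3 kcal/mol for the methoxy member and 10.8 kcal/mol for the trifluoromethyl member: the two lie 2.5 kcal/mol apart, and the methoxy member has the lower barrier. From the gas phase to the conductor-like model of acetonitrile the methoxy member's barrier moves by +3.4 kcal/mol and the trifluoromethyl member's by +3.8 kcal/mol; with its sign, as the trifluoromethyl member's barrier less the methoxy member's, the gap reads +2.1 kcal/mol and then +2.5 kcal/mol: a move of 0.4 kcal/mol. For the 150 pairs counted in this class, which 171 reactions make up, barriers move by 3.3 kcal/mol in the median, gaps by 0.6 kcal/mol, each taken without its sign; in eight of ten pairs the gap moves by 1.2 kcal/mol at most; of the 104 pairs whose gap is called in the gas phase, the order in the conductor-like model of acetonitrile is the same in 83, the reverse in none and too close to call in 21; the class's count takes in this pair too. Should a further pair of this class come up, the gap in the conductor-like model of acetonitrile is usually found within 1.2 kcal/mol of the gap in the gas phase; a single barrier is another matter: its median move, 3.3 kcal/mol, is at least twice the gap's, 0.6 kcal/mol; what is counted is what the change of medium does to a pair's gap, not the error of the continuum model. Worked on this pair: a move of 0.4 kcal/mol, within the allowance of 1.2 kcal/mol; the pair's order holds: the methoxy member has the lower barrier in the gas phase and in the conductor-like model of acetonitrile.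

How often such an estimate holds was counted on some computed cases of the class; for further cases it may hold less often.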